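`C/[N:3]=[C:2](C(F)F)/[CH:8]=[CH:1]\[O:4][SiH:7](C)C>>C[N:3](/[C:2](C(F)F)=[CH:8]\[CH:1]=[O:4])[SiH:7](C)C`

`C/[N:3]=[C:2](C(F)(F)F)/[CH:8]=[CH:1]\[O:4][SiH:7](C)C>>C[N:3](/[C:2](C(F)(F)F)=[CH:8]\[CH:1]=[O:4])[SiH:7](C)C`

As drawn, from left to right, either reaction is a 1,5-shift of a silyl group from oxygen to nitrogen.

The difluoromethyl member and the trifluoromethyl member share one framework: a five-atom chain that runs N3, C2, C8, C1, O4. In each reactant, N3 carries a methyl group and is double-bonded to C2, C2 is single-bonded to C8, C8 is double-bonded to C1, and C1 is single-bonded to O4. O4 carries the dimethylsilyl group, whose silicon, Si7, also bears a hydrogen. Each reactant is thus a silyl enol ether that also holds an imine. In both reactions the N3-Si7 bond forms and the O4-Si7 bond breaks. In the same step N3-C2 drops to a single bond, C2-C8 rises to a double bond, C8-C1 drops to a single bond, and C1-O4 rises to a double bond. The one group that is changed stands on C2: a difluoromethyl group in the difluoromethyl member, a trifluoromethyl group in the trifluoromethyl member. C2 is next to N3, the atom that gains the bond to silicon, and the group's own carbon neither gains nor loses a bond. Each product is an aldehyde with C1 as the carbonyl carbon, and N3 now holds the methyl group, the dimethylsilyl group and C2.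

Gaps of 1.0 kcal/mol or less are left uncalled; both members' barriers are counted from the reactant at its lowest located minimum; every barrier below is an electronic energy at B3LYP-D3(BJ)/def2-SVP; no structure is optimised anew in the solvent model: the geometries are the gas-phase ones. For the difluoromethyl member the barrier in the gas phase is 3.8 kcal/mol, for the trifluoromethyl member it is 4.9 kcal/mol, a gap of 1.1 kcal/mol with the difluoromethyl member as the lower. In a conductor-like polarizable continuum model of toluene the barrier is 3.2 kcal/mol for the difluoromethyl member and 4.6 kcal/mol for the trifluoromethyl member; the difluoromethyl member's is the lower by 1.4 kcal/mol. The change from the gas phase to the conductor-like model of toluene moves the difluoromethyl member's barrier by -0.6 kcal/mol and the trifluoromethyl member's by -0.3 kcal/mol; the trifluoromethyl member's barrier less the difluoromethyl member's makes a gap of +1.1 kcal/mol before the change and of +1.4 kcal/mol after, a move of 0.3 kcal/mol. Across 64 counted pairs of 57 reactions in this class, the sizes of the moves have these medians: 0.6 kcal/mol for a barrier, 0.8 kcal/mol for a gap; for eight of ten gaps the move is 1.3 kcal/mol or less; where the gap is called in the gas phase, in 38 pairs, the order holds in the conductor-like model of toluene in 32, turns in none and is too close to call in 6; this pair is one of those counted. As for a further pair of this class, the gap in the gas phase stands for the gap in the conductor-like model of toluene, give or take 1.3 kcal/mol in eight cases of ten; a single barrier moves no further here than a gap: 0.6 kcal/mol in the median against 0.8 kcal/mol; the 1.3 kcal/mol comes from the spread of the gaps' moves and says nothing of the error of the continuum model. This pair's gap moves by 0.3 kcal/mol, within the allowance of 1.3 kcal/mol; the difluoromethyl member has the lower barrier in the gas phase and in the conductor-like model of toluene alike: the order holds.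

How often such an estimate holds was counted on some computed cases of the class; for further cases it may hold less often.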